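Three bonds have to form in `C[C:8](c1ccccc1Cl)=[CH2:2].C[C:4](=[O:6])[O:1][OH:5]>>C[C@:8]1(c2ccccc2Cl)[CH2:2][O:5]1.C[C:4]([OH:6])=[O:1]`: C2-O5, C8-O5 and H5-O6. Two have to break: O5-H5 and O5-O1. Now I read the structures. C8 carries a methyl group and a benzene ring with a chlorine beside the point of attachment, and C2 is the methylene end of the double bond. In the other molecule, O5 is the outer oxygen of the peroxide chain and holds H5. O1 links that chain to C4, and O6 is the carbonyl oxygen on C4. So O5 leaves O1 and ends up on both C2 and C8. C2, C8 and O5 close a three-membered ring. C2-C8 drops to a single bond. H5 goes from O5 to O6. C4-O6 drops to a single bond, and O1-C4 rises to a double bond. The drawn product has four different groups on C8. As drawn, from left to right, this step is an epoxidation of an alkene by a peracid (the Prilezhaev reaction).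

Now my questions. How high does the saddle point stand above the separated molecules? What does the reaction energy come to? How far does the barrier differ when the level changes? I work with one set of geometries. The saddle point and the minima on both sides were optimised at B3LYP-D3(BJ)/def2-SVP in gas phase, and every other level here is a single point on those geometries.

Energies come in now. Unless something else is named, an energy here is an electronic energy at B3LYP-D3(BJ)/def2-SVP in the gas phase and a barrier is counted from the separated molecules. The calculation gives an 11.1 kcal/mol barrier in electronic energy above the separated molecules at B3LYP-D3(BJ)/def2-SVP in the gas phase. Across the whole step, the computed figure is a -50.2 kcal/mol reaction energy in electronic energy between the separate, relaxed molecules of the two sides at B3LYP-D3(BJ)/def2-SVP in the gas phase.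

I keep those geometries and take B3LYP-D3(BJ)/6-31G(d) next. Its single point yields a 9.3 kcal/mol barrier in electronic energy above the separated molecules at B3LYP-D3(BJ)/6-31G(d)//B3LYP-D3(BJ)/def2-SVP in the gas phase. The step as a whole comes out with a -48.0 kcal/mol reaction energy in electronic energy between the separate, relaxed molecules of the two sides at B3LYP-D3(BJ)/6-31G(d)//B3LYP-D3(BJ)/def2-SVP in the gas phase. From B3LYP-D3(BJ)/def2-SVP to B3LYP-D3(BJ)/6-31G(d)//B3LYP-D3(BJ)/def2-SVP the barrier, counted from the separated molecules, falls by 1.8 kcal/mol; both barriers are in electronic energy in the gas phase.

Now I take ωB97X-D/def2-SVP on the same geometries. The saddle point here carries a 21.5 kcal/mol barrier in electronic energy above the separated molecules at ωB97X-D/def2-SVP//B3LYP-D3(BJ)/def2-SVP in the gas phase. For the whole step I note a -55.9 kcal/mol reaction energy in electronic energy between the separate, relaxed molecules of the two sides at ωB97X-D/def2-SVP//B3LYP-D3(BJ)/def2-SVP in the gas phase. From B3LYP-D3(BJ)/def2-SVP to ωB97X-D/def2-SVP//B3LYP-D3(BJ)/def2-SVP the barrier, counted from the separated molecules, rises by 10.4 kcal/mol; both barriers are in electronic energy in the gas phase.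

One level remains, ωB97X-D/6-311+G(d,p). The computed result for the saddle point is a 19.9 kcal/mol barrier in electronic energy above the separated molecules at ωB97X-D/6-311+G(d,p)//B3LYP-D3(BJ)/def2-SVP in the gas phase. For the step as a whole I write down a -54.3 kcal/mol reaction energy in electronic energy between the separate, relaxed molecules of the two sides at ωB97X-D/6-311+G(d,p)//B3LYP-D3(BJ)/def2-SVP in the gas phase. From B3LYP-D3(BJ)/def2-SVP to ωB97X-D/6-311+G(d,p)//B3LYP-D3(BJ)/def2-SVP the barrier, counted from the separated molecules, rises by 8.8 kcal/mol; both barriers are in electronic energy in the gas phase.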